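Look at this ring: `C[N:4]1[C:3](=[O:9])[C:2](=O)[C:5](Cl)=[C:1]1c1c(F)c(F)c(F)c(F)c1F`. It has five atoms: N4, C3, C2, C5 and C1. You can see a methyl group on N4, carbonyl groups at C3 and C2, which sit side by side, and a chlorine on C5. C1 carries the pentafluorophenyl group. Now swap that one group for cyclopentyl and you have the second member, `CN1C(=O)C(=O)C(Cl)=C1C1CCCC1`. The two reactions differ in nothing else.

What happens to these rings? Here is the reaction as drawn for the pentafluorophenyl member: `C[N:4]1[C:3](=[O:9])[C:2](=O)[C:5](Cl)=[C:1]1c1c(F)c(F)c(F)c(F)c1F>>C/[N:4]=[C:1](\c1c(F)c(F)c(F)c(F)c1F)[C:5](Cl)=[C:2]=O.[C-:3]#[O+:9]`. You can see that N4-C3 and C3-C2 break, and C3 leaves with O9 as carbon monoxide. C3-O9 rises to a triple bond, and in the open chain left behind, N4-C1 rises to a double bond, C5-C1 drops to a single bond and C2-C5 rises to a double bond. Where does our change sit? C1 is bonded to N4, the atom that gives up C3. So the group sits next to a reacting atom, on a carbon that is itself drawn with a new double bond.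

What would you expect from the structures alone? The forecaster pictured positive charge building over N4 and C1 at the transition state. It reasoned that a cyclopentyl group would support that charge as a mild donor. The forecaster expected the pentafluorophenyl group to pull density away from C1 at that moment. It argued that the two ortho fluorines would twist the aryl ring and leave it little help to offer. It thought the aryl group would also stabilize the reactant through conjugation from N4 to the C2 carbonyl. The forecaster concluded that both effects would give the cyclopentyl member the lower barrier, and it also guessed by how much.

What follows is electronic energy at ωB97M-V/def2-TZVP on geometries from B3LYP-D3(BJ)/def2-SVP in the gas phase, with each barrier counted from the reactant at its lowest located minimum, wherever nothing else is named. The blind forecast that the cyclopentyl member would have the lower barrier does not hold: the barrier in electronic energy above the reactant at its lowest located minimum at ωB97M-V/def2-TZVP//B3LYP-D3(BJ)/def2-SVP in the gas phase for the cyclopentyl member, 50.2 kcal/mol, is higher than that for the pentafluorophenyl member, 45.6 kcal/mol. On the size of the gap, the blind forecast of 2.5 kcal/mol for the gap by which the cyclopentyl member would lie below the other, both barriers taken in electronic energy above the reactant at its lowest located minimum at ωB97M-V/def2-TZVP//B3LYP-D3(BJ)/def2-SVP in the gas phase, came out 7.1 kcal/mol too large.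

What does the swap on C1 do to the barrier, then? The barrier in electronic energy above the reactant at its lowest located minimum at ωB97M-V/def2-TZVP//B3LYP-D3(BJ)/def2-SVP in the gas phase of the cyclopentyl member lies 4.6 kcal/mol above that of the pentafluorophenyl member.

Now open up each transition state. Bond orders are Wiberg bond orders in the IAO basis and charges are IAO charges, at B3LYP-D3(BJ)/def2-SVP. Where on the path does it stand? The transition state is late in both members.

The group stands on C1, and C1 is bonded to N4. The next bond to ask about is N4-C3. The two members are about the same in the share of its change in bond order that N4-C3 has made, the charge on N4 and the charge on C2, all at the transition state.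

What about the other breaking bond, C3-C2? The share of its change in bond order that C3-C2 has made at the transition state of the pentafluorophenyl member, 73%, is smaller than that at the transition state of the cyclopentyl member, 80%.

And what do you see on the carbon that departs? The charge on C3 at the transition state of the cyclopentyl member, 0.16 e, is more negative than that at the transition state of the pentafluorophenyl member, 0.20 e.

Where does the step end for each member? The reaction energy in electronic energy between the separate, relaxed molecules of the two sides at ωB97M-V/def2-TZVP//B3LYP-D3(BJ)/def2-SVP in the gas phase for the cyclopentyl member, 38.9 kcal/mol, is higher than that for the pentafluorophenyl member, 33.5 kcal/mol.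

Finally, what do the energies at the geometries' own level give you? The barrier in electronic energy above the reactant at its lowest located minimum at B3LYP-D3(BJ)/def2-SVP in the gas phase for the cyclopentyl member, 52.7 kcal/mol, is higher than that for the pentafluorophenyl member, 48.2 kcal/mol.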